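On seeing the step `c1cncc([C:4](/[CH:5]=[CH:7]/COC[CH:9]=[CH2:3])=[CH2:2])c1>>c1cncc([C:4]2=[CH:5][C@H:7]3COC[C@H:9]3[CH2:3][CH2:2]2)c1`, the forecaster thought of a diene and a plain alkene tied together by a short ether chain. The step drawn here, read from left to right, is an intramolecular Diels-Alder reaction.

Start with the drawing. C2, C4, C5 and C7 make up the diene, and the pyridine ring hangs on C4, an inner carbon of that unit. C9 and C3 make up the alkene at the far end of the chain. C7 and C9 are linked through a carbon, the oxygen and a second carbon. Two bonds form, C7-C9 and C2-C3. C5-C4 rises to a double bond. C7-C5 drops to a single bond, C4-C2 drops to a single bond and C9-C3 drops to a single bond. The product holds a five-membered ring with the oxygen in it, fused to a six-membered carbon ring.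

The forecaster reasoned that neither partner would be activated by its substituents. It argued that the pyridine ring would pull on electrons only mildly and would be too remote from the new bonds to matter. The barrier should then be that of a plain thermal reaction. The chain should lower it somewhat by holding the reacting ends close. Closing a cis-fused bicycle through so short a chain should raise it a little, and forcing the diene into the right shape for reaction should raise it too.

The chain should hold C7 and C9 close, so C7-C9 was expected to be the shorter of the two new bonds at the transition state. The forecaster judged that C2-C3, between the two free ends, would be the longer one. The forecaster pictured a transition state roughly midway along the path, neither strongly early nor late.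

Now for the calculation. What follows is electronic energy at ωB97M-V/def2-TZVP on geometries from B3LYP-D3(BJ)/def2-SVP in the gas phase wherever nothing else is named, with each barrier counted from the reactant at its lowest located minimum. The climb comes out as a 24.5 kcal/mol barrier in electronic energy above the reactant at its lowest located minimum at ωB97M-V/def2-TZVP//B3LYP-D3(BJ)/def2-SVP in the gas phase. The blind forecast of 26.0 kcal/mol for the barrier in electronic energy above the reactant at its lowest located minimum at ωB97M-V/def2-TZVP//B3LYP-D3(BJ)/def2-SVP in the gas phase lies 1.5 kcal/mol over the calculated value and counts as a hit. The step as a whole carries a reaction energy of -41.1 kcal/mol in electronic energy between the separate, relaxed molecules of the two sides at ωB97M-V/def2-TZVP//B3LYP-D3(BJ)/def2-SVP in the gas phase.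

The optimised saddle point has a single imaginary frequency of 467i cm-1, and along the path the bonds change in one stage. Turning to the motion across that saddle point, of the stretching of the two forming bonds in the imaginary mode, C7-C9 makes up 37%.

Next, the geometry of the two new bonds. The calculation has C7-C9 at 2.34 Å at the transition state. The forecast of 2.15 Å for C7-C9 is 0.19 Å shorter than the calculated value. For the other new bond, the optimised structure has C2-C3 at 2.19 Å. The forecast of 2.35 Å for C2-C3 is 0.16 Å longer than the calculated value. The guess that C7-C9 would be the shorter of the two new bonds at the transition state does not hold. The finished rings carry C7-C9 at 1.54 Å at the product end of the path and C2-C3 at 1.53 Å.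

Bond orders come next. The bond orders are of Wiberg's kind, in the IAO basis and the charges are IAO charges, at B3LYP-D3(BJ)/def2-SVP. The two new bonds stand at a C7-C9 bond order of 0.28 at the transition state and a C2-C3 bond order of 0.39. Along the diene, the saddle point has a C5-C4 bond order of 1.31, a C7-C5 bond order of 1.54 and a C4-C2 bond order of 1.45. The alkene bond stands at a C9-C3 bond order of 1.54.

C7-C9 has made 28% of its change in bond order, and C2-C3 has made 39% of its change in bond order. The two forming bonds have made 33% of their change in bond order on average, with a synchronicity of 0.84 at the transition state. As for where the saddle point sits along the path, the blind forecast that the transition state would be central does not hold: this is an early transition state.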